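The question: how high is the barrier of the step `CC[C@:2]1(c2ccc(Br)cc2)[CH2:3][C:8](=O)[O:9]1>>CC[C:2](c1ccc(Br)cc1)=[O:9].O=[C:8]=[CH2:3]` at each of six levels of theory, and by how much do the other levels differ from the level of the geometry?

C3-C2 and O9-C8 have to break, and no new bond between separate atoms has to be made. C3-C8 rises to a double bond, and C2-O9 rises to a double bond. The reactant `CC[C@:2]1(c2ccc(Br)cc2)[CH2:3][C:8](=O)[O:9]1` holds a four-membered ring, with an ethyl group and a bromophenyl group on one ring carbon. That carbon, C2, ends in `CCC(=O)c1ccc(Br)cc1`, and C3 and C8 leave as `C=C=O`. The step drawn here, read from left to right, is a [2+2] cycloreversion of a beta-lactone to a ketene and a carbonyl compound.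

The saddle point and the minima on both sides were optimised at B3LYP-D3(BJ)/def2-SVP, and every other level is a single point on those geometries. What barrier does each level give, and what reaction energy? By how much does each barrier differ from the one at the level of the geometry? The level is B3LYP-D3(BJ)/def2-SVP in the gas phase and the energies are given in electronic energy, unless something else is named; a barrier is counted from the reactant at its lowest located minimum.

The climb to the saddle point comes out as a 47.9 kcal/mol barrier in electronic energy above the reactant at its lowest located minimum at B3LYP-D3(BJ)/def2-SVP in the gas phase. The single point with the dispersion term removed yields a 48.4 kcal/mol barrier in electronic energy above the reactant at its lowest located minimum at B3LYP/def2-SVP//B3LYP-D3(BJ)/def2-SVP in the gas phase. A change of basis set brings a 48.3 kcal/mol barrier in electronic energy above the reactant at its lowest located minimum at B3LYP/6-31G(d)//B3LYP-D3(BJ)/def2-SVP in the gas phase. Restoring the dispersion term on that basis set brings a 47.8 kcal/mol barrier in electronic energy above the reactant at its lowest located minimum at B3LYP-D3(BJ)/6-31G(d)//B3LYP-D3(BJ)/def2-SVP in the gas phase. Two other functionals remain. The first shows a 56.3 kcal/mol barrier in electronic energy above the reactant at its lowest located minimum at M06-2X/6-31G(d)//B3LYP-D3(BJ)/def2-SVP in the gas phase. The second, with its own basis set, shows a 54.9 kcal/mol barrier in electronic energy above the reactant at its lowest located minimum at ωB97M-V/def2-TZVP//B3LYP-D3(BJ)/def2-SVP in the gas phase.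

Now the two sides of the step, in the same sequence of levels. The calculation has a 25.6 kcal/mol reaction energy in electronic energy between the separate, relaxed molecules of the two sides at B3LYP-D3(BJ)/def2-SVP in the gas phase. The single point with the dispersion term removed yields a 19.4 kcal/mol reaction energy in electronic energy between the separate, relaxed molecules of the two sides at B3LYP/def2-SVP//B3LYP-D3(BJ)/def2-SVP in the gas phase, and the change of basis set brings a 20.9 kcal/mol reaction energy in electronic energy between the separate, relaxed molecules of the two sides at B3LYP/6-31G(d)//B3LYP-D3(BJ)/def2-SVP in the gas phase. Restoring the dispersion term brings a 27.1 kcal/mol reaction energy in electronic energy between the separate, relaxed molecules of the two sides at B3LYP-D3(BJ)/6-31G(d)//B3LYP-D3(BJ)/def2-SVP in the gas phase. The remaining two single points show a 31.0 kcal/mol reaction energy in electronic energy between the separate, relaxed molecules of the two sides at M06-2X/6-31G(d)//B3LYP-D3(BJ)/def2-SVP in the gas phase and a 27.2 kcal/mol reaction energy in electronic energy between the separate, relaxed molecules of the two sides at ωB97M-V/def2-TZVP//B3LYP-D3(BJ)/def2-SVP in the gas phase.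

What remains is the difference of each barrier from the level of the geometry. At B3LYP-D3(BJ)/def2-SVP, in electronic energy, the D3(BJ) dispersion term moves the barrier, counted from the reactant at its lowest located minimum, by 0.5 kcal/mol, which counts as about the same. For the change of basis set, set against B3LYP-D3(BJ)/def2-SVP, B3LYP/6-31G(d)//B3LYP-D3(BJ)/def2-SVP moves the barrier, counted from the reactant at its lowest located minimum, by 0.4 kcal/mol, which counts as about the same, both in electronic energy in the gas phase (this shift includes the effect of dropping the dispersion correction). For the dispersion term on that basis set, set against B3LYP-D3(BJ)/def2-SVP, B3LYP-D3(BJ)/6-31G(d)//B3LYP-D3(BJ)/def2-SVP moves the barrier, counted from the reactant at its lowest located minimum, by 0.1 kcal/mol, which counts as about the same, both in electronic energy in the gas phase. For the first of the two other functionals, set against B3LYP-D3(BJ)/def2-SVP, M06-2X/6-31G(d)//B3LYP-D3(BJ)/def2-SVP raises the barrier, counted from the reactant at its lowest located minimum, by 8.4 kcal/mol, both in electronic energy in the gas phase. For the remaining single point, set against B3LYP-D3(BJ)/def2-SVP, ωB97M-V/def2-TZVP//B3LYP-D3(BJ)/def2-SVP raises the barrier, counted from the reactant at its lowest located minimum, by 7.0 kcal/mol, both in electronic energy in the gas phase.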